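I start with the drawing. The reaction in front of me is `C[CH:9]=[O:5].C[C:4](C)([NH2:3])[CH3:7]>>C[C:4](C)=[CH2:7].C[CH:9]([OH:5])[NH2:3]`. On the left, C9 carries a methyl group, a hydrogen and a double bond to O5. That makes it an aldehyde carbon. C4 carries two methyl groups, the amino nitrogen N3 and C7. C7 is a methyl carbon as well, and H7 is one of its hydrogens. On the right, C4 keeps its two methyl groups and holds a double bond to C7. C9 now bears N3 and O5, and O5 bears the former H7.

Now I list the changes. N3-C9 forms. H7-O5 forms. C7-H7 breaks. C4-N3 breaks. C9-O5 drops to a single bond. C4-C7 rises to a double bond. So N3 moves from C4 to C9, and H7 moves from C7 to O5. At the transition state the reacting atoms form a ring of six atoms.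

Before any number, I set out what a forecaster made of these structures. The forecaster judged the nitrogen a decent nucleophile. It thought the aldehyde only modestly electrophilic. It reasoned that breaking C7-H7 would be costly on an unactivated methyl carbon. It assumed that alkyl substitution would be the only help for cleaving C4-N3. The forecaster pictured a thermal transfer through a six-membered ring with no electronic help, and it inferred a figure for the barrier from that.

The forecaster reasoned that attack of N3 on C9 would be the easiest motion. It thought that pyramidalising C9 would build the negative charge on O5 needed to pull H7 off C7. N3-C9 should therefore lead, and H7-O5 should form behind it. The forecaster reasoned that bond making and bond breaking would balance in a reaction close to thermoneutral. It expected a central transition state. It also expected one continuous motion in a single stage.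

Now I turn to the calculation. Two conventions come with it. Barriers are counted from the complex of the two partners; unless something else is named they are given in electronic energy, in the gas phase, at B3LYP-D3(BJ)/def2-SVP. Also, bond orders are Wiberg bond orders in the IAO basis.

Where does the transition state lie? The transition state lies at 68% of the stretch of the path in which the bonds change. Its place on the path: the blind forecast that the transition state would be central does not hold: judged by how far the bond changes have come, the transition state is late. I stop at that point and read the four bonds that carry N3 and H7. At 68% of the stretch of the path in which the bonds change the electronic energy at B3LYP-D3(BJ)/def2-SVP in the gas phase is 51.0 kcal/mol above the complex of the two partners, with N3-C9 at 1.55 Å (bond order 0.85), H7-O5 at 1.17 Å (0.48), C7-H7 at 1.48 Å (0.40), C4-N3 at 1.80 Å (0.61).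

How high is that top, counted properly? The calculation gives a barrier in electronic energy above the complex of the two partners at B3LYP-D3(BJ)/def2-SVP in the gas phase that comes to 51.0 kcal/mol. Beside it stands a barrier in electronic energy above the complex of the two partners at ωB97M-V/def2-TZVP//B3LYP-D3(BJ)/def2-SVP in the gas phase that comes to 53.8 kcal/mol. The blind forecast of 47.0 kcal/mol for the barrier in electronic energy above the complex of the two partners at B3LYP-D3(BJ)/def2-SVP in the gas phase came out 4.0 kcal/mol too low.

I go back to the bonds at the top and compare them in pairs. At the transition state, N3-C9 is further along than H7-O5. At the transition state, C7-H7 and H7-O5 are about equally far along. I add the bond that N3 gives up. At the transition state, C4-N3 is less advanced than N3-C9.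

Do the bonds change together or one after the other? I mark each bond at its midpoint. N3-C9 is half changed at 42% of the stretch of the path in which the bonds change, and H7-O5 is half changed at 67% of that stretch. As for the sequence of the new bonds, the blind forecast that N3-C9 would change before H7-O5 along the path holds: along the path N3-C9 changes before H7-O5. Next come the two bonds that are lost. C7-H7 is half changed at 66% of the stretch of the path in which the bonds change, and C4-N3 is half changed at 72% of that stretch. Along the path C7-H7 lags behind N3-C9, and along the path C4-N3 lags behind N3-C9. The hydrogen in transit is the remaining question. Along the path C7-H7 and H7-O5 change together. The blind forecast that the path would run in one stage holds: the path has a single stage.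

I move on to the closing point of the stretch and check the same four bonds. At 100% of the stretch of the path in which the bonds change the electronic energy at B3LYP-D3(BJ)/def2-SVP in the gas phase is 27.5 kcal/mol above the complex of the two partners, with N3-C9 at 1.47 Å (bond order 0.98), H7-O5 at 0.98 Å (0.79), C7-H7 at 1.89 Å (0.07), C4-N3 at 2.29 Å (0.10). The point at 100% of that stretch is not the path's end: its energy stands 20.6 kcal/mol above the minimum at the product end of the path. The step comes out with a reaction energy of 6.9 kcal/mol in electronic energy between the minima at the two ends of the path at B3LYP-D3(BJ)/def2-SVP in the gas phase. At this level and between these minima, the step is more uphill than the forecaster's guess of a reaction close to thermoneutral.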